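`[Pd+:4]<-1<-2(<-[P:3](CC[P:5]1(C(C)C)C(C)C)(C(C)C)C(C)C)(<-[CH:6](=[CH2:2]2)C(OC)=O)[c:1]1ccc2c(NC(/C(=N\Nc3ccccc3)C2=O)=O)c1>>[Pd+:4]<-1<-2<-3([C@@H:6](C(OC)=O)[CH2:2][c:1]42[cH]1c1c(C(=O)/C(C(=O)N1)=N/Nc1ccccc1)cc4)<-[P:5](C(C)C)(C(C)C)CC[P:3]3(C(C)C)C(C)C`. I begin at the phenyl ring on the tail. One nitrogen, then a second, and I reach the hydrazone carbon. A ketone and a lactam carbonyl flank it in a six-membered ring. That ring is fused to a benzene ring, and C1 of the benzene ring sits on Pd4. Pd4 also holds the alkene C6-C2 side-on, with a methyl ester on C6. P3 and P5 sit on the metal too, joined by a two-carbon bridge. The ligands on Pd4 at the start include bis(diisopropylphosphino)ethane. The step is the shift of an aryl carbon from cationic palladium to a bound alkene. In the drawing C1-C2 forms while Pd4-C2 breaks, Pd4-C1 loosens, C6-C2 drops from a double to a single bond and Pd4-C6 goes from a dative to a single bond. Both energies and geometries are those of the neural network potential OrbMol v2. The system is a singly charged cation, treated without a counterion. On Pd4, C1 lies opposite P5 at the start and C6 opposite P3 at the end; rearranged forms were not examined. At the start the alkene already lies near the plane of the other ligands, and the cost of turning it from an upright form is not counted.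

The forecaster was given the structures, the type of step, the method and a remark on the start, and no number. It read the metal as an electrophilic cation, held by a tight chelate of two phosphines, with the acrylate as a poor donor. It took the ester as polarising the alkene, which made C2 the natural target and left the metal on C6, where the metal-carbon bond gained stabilisation. It judged the alkene already partly aligned for insertion. It reasoned that an aryl migrates readily, its pi system keeping hold of the metal, that the electron-poor ring migrated somewhat less readily, and that the isopropyl groups helped by pushing the neighbouring ligands together. It placed the saddle point early to middle along the path, with the ring carbon keeping its contact with the metal. It then weighed a weak alkene hold and a metal-aryl bond against a new carbon-carbon bond and a metal-alkyl bond, with the side-on arene hold recovering only part of the energy of the vacant site.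

Now the calculation. OrbMol v2 approximates ωB97M-V/def2-TZVPD; a small network trained at that level on like steps corrected its electronic energies. I start with the energies. Energies are gas-phase electronic energy, measured from the first minimum, save where noted. I find a saddle point 8.7 kcal/mol above the start in electronic energy. A single starting conformer lies behind the barrier. For the barrier in electronic energy the guess was 14.0 kcal/mol, 5.3 kcal/mol too high. The second minimum sits 26.2 kcal/mol below the first in electronic energy. For end minus start in electronic energy the forecast stood at -15.0 kcal/mol, 11.2 kcal/mol too high. I also read 34.9 kcal/mol in electronic energy for the reverse step. Thermal terms stem from the uncorrected potential. I note a free energy barrier of 9.2 kcal/mol at 298 K and one atmosphere (low modes after Grimme). In free energy at 298 K the end lies at -25.1 kcal/mol against the start.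

Next, the distances. C1-C2 moves from 2.67 Å before the step to 2.03 Å at the saddle point and to 1.51 Å after the step. The guess of 2.05 Å for C1-C2 at the saddle point came out 0.02 Å too long. Before the step Pd4-C1 is 2.06 Å, at the saddle point 2.15 Å. The guess of 2.11 Å for Pd4-C1 in the transition structure was 0.04 Å too short. Pd4-C2 passes from 2.34 Å through 2.30 Å at the saddle point to 2.83 Å. C6-C2 is 1.36 Å before the step, 1.42 Å at the saddle and 1.54 Å after the step. At the saddle point Pd4-C6 is 2.14 Å, after the step 2.12 Å. Pd4-P5 moves from 2.37 Å before the step to 2.30 Å at the saddle point and to 2.25 Å after the step. At the saddle point Pd4-P3 stands at 2.32 Å; it is 2.28 Å before the step and 2.37 Å after the step. The ring that moved stays on Pd4 at the end, side-on through C1 and its neighbour.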